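What can be read off the drawings before any number is asked for? The first member is `N[CH2:9][CH2:5][OH:7].CC(C)[C:4](N)=[O:1]>>[O:7]=[CH2:5].CC(C)[C:4](N)([OH:1])[CH2:9]N`, the second `N[CH2:9][CH2:5][OH:7].CC(O)[C:4](N)=[O:1]>>[O:7]=[CH2:5].CC(O)[C:4](N)([OH:1])[CH2:9]N`. In both, the amino alcohol `N[CH2:9][CH2:5][OH:7]` meets an amide. C4-C9 forms and O1-H7 forms, while C5-C9 breaks and O7-H7 breaks. The products are `C=O` and an amino alcohol that bears the new hydroxyl group on C4. The reacting atoms make a ring of six at the transition state. The one change sits on the carbon atom bonded to C4: in the isopropyl member it bears two methyl groups, in the 1-hydroxyethyl member one methyl group and one hydroxyl group. The varied group thus stands on an atom that gains a bond, and next to O1.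

What would one make of that without a calculation? The forecaster judged the two groups alike in size and shape, and it reasoned that any difference should come from electronics and from contacts of the hydroxyl hydrogen. It thought the isopropyl group would donate weakly and make C4 less open to attack by C9. The oxygen of the 1-hydroxyethyl group was expected to pull electron density away from C4 and to steady negative charge on O1. The forecaster argued that the hydroxyl hydrogen could also lean toward O1 or toward the incoming fragment. It reasoned that part of this help would be spent in the reactant amide, so the net gain should stay moderate. The forecaster expected the 1-hydroxyethyl member to have the lower barrier.

Which energies are meant has to be fixed before any is named: unless something else is named, an energy here is an electronic energy at B3LYP-D3/TZVP in the gas phase, and a barrier is counted from the separate reactants, each as the data set optimised it on its own. The energies are the RGD1 data set's own, at B3LYP-D3/TZVP; the set assigned each saddle point to its reaction with a trained classifier and reports no path followed from any of them at a DFT level; bond orders and charges are ours, at B3LYP-D3(BJ)/def2-SVP on the data set's geometries. On the question of which member: the blind forecast that the 1-hydroxyethyl member would have the lower barrier holds: the barrier in electronic energy at B3LYP-D3/TZVP in the gas phase (above the separate reactants, each as the data set optimised it on its own) for the 1-hydroxyethyl member, 70.7 kcal/mol, is lower than that for the isopropyl member, 72.4 kcal/mol. As to the size of the gap, the blind forecast of 2.0 kcal/mol for the gap by which the 1-hydroxyethyl member would lie below the other, both barriers taken in electronic energy at B3LYP-D3/TZVP in the gas phase (above the separate reactants, each as the data set optimised it on its own), came out 0.3 kcal/mol too large, which counts as a hit. Set side by side, the barrier in electronic energy at B3LYP-D3/TZVP in the gas phase (above the separate reactants, each as the data set optimised it on its own) of the 1-hydroxyethyl member lies 1.7 kcal/mol below that of the isopropyl member.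

What do the two saddle points look like? The meaning of bond order comes before any word on how far a bond has changed: the bond orders are of Wiberg's kind, in the IAO basis, at B3LYP-D3(BJ)/def2-SVP on the data set's geometries. The group stands on C4. The bond to ask about is C4-C9. For one member, O1-H7 is further along than C4-C9 at the transition state of the isopropyl member, and at the transition state of the isopropyl member, C4-C9 is less advanced than C5-C9. In the other, at the transition state of the 1-hydroxyethyl member, C4-C9 is less advanced than O1-H7, and C5-C9 is further along than C4-C9 at the transition state of the 1-hydroxyethyl member. On position, the transition state is late in both members. The optimised geometry of one has lengths of 2.38 Å for C4-C9 and 1.01 Å for O1-H7 and 2.31 Å for C5-C9 and 1.56 Å for O7-H7 at the transition state of the isopropyl member. That of the other has lengths of 2.39 Å for C4-C9 and 1.02 Å for O1-H7 and 2.29 Å for C5-C9 and 1.51 Å for O7-H7 at the transition state of the 1-hydroxyethyl member. Which of these quantities separate the pair? By the computed values, the two members are about the same in the C4-C9 distance, the O1-H7 distance, the C5-C9 distance, the mean share of their change in bond order that the four forming and breaking bonds have made and the synchronicity, all at the transition state. The remaining distance belongs to the hydrogen that O7 gives up: O7-H7 at the transition state of the 1-hydroxyethyl member, 1.51 Å, is shorter than that bond at the transition state of the isopropyl member, 1.56 Å. And the two product sides? There the reaction energy in electronic energy at B3LYP-D3/TZVP in the gas phase (between the molecules of the two sides, each as the data set optimised it on its own) for the 1-hydroxyethyl member, 22.8 kcal/mol, is lower than that for the isopropyl member, 24.5 kcal/mol.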